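`C[C:5]1=[CH:9][CH2:11][C:10](c2ccc(C(F)(F)F)cc2)=[CH:6][CH2:4]1`

A methyl group sits on C5 and a phenyl ring with a para trifluoromethyl group sits on C10, and each of these two carbons stands next to a methylene carbon of the central six-membered ring, in the reaction as drawn: `C[C:5]1=[CH:9][CH2:11][C:10](c2ccc(C(F)(F)F)cc2)=[CH:6][CH2:4]1>>C[c:5]1[cH:9][cH:11][c:10](-c2ccc(C(F)(F)F)cc2)[cH:6][cH:4]1.[H][H]`. The step drawn here, read from left to right, is a loss of dihydrogen from a cyclohexa-1,4-diene to an arene.

How is the reactant built? Its central ring runs through C5, C9, C11, C10, C6 and C4, and C4 closes back onto C5. The two double bonds of this ring are C9-C5 and C6-C10. C9 and C6 each bear one hydrogen. C11 and C4 are the methylene carbons, with two ring atoms between them on either side. Each carries two hydrogens: H11 is one of those on C11, and H4 is one of those on C4.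

Which bonds to hydrogen change? C11-H11 breaks and C4-H4 breaks, and the new bond H11-H4 forms in the same step. Two bonds break and one forms.

What happens in the carbon ring? C11-C9, C11-C10, C5-C4 and C4-C6 are single as drawn in the reactant, and each gains double-bond character. C9-C5 and C6-C10 are double as drawn, and they end as ring bonds of the arene.

Which groups stand apart from these changes? The methyl group on C5, the phenyl ring on C10 and its trifluoromethyl group keep their bonds as drawn.

What is new in the products? The central ring is now a benzene ring, with C11 and C4 each bearing one hydrogen, and beside it stands a molecule of dihydrogen made of H11 and H4.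

Barriers from the reactant at its lowest located minimum, in electronic energy, in the gas phase, on geometries optimised at B3LYP-D3(BJ)/def2-SVP. This step's barrier is 48.6 kcal/mol at B3LYP/def2-SVP and 46.3 kcal/mol at B3LYP-D3(BJ)/def2-SVP: it moves by -2.3 kcal/mol. Over 73 steps of the class, computed alike, that change has a median of -2.3 kcal/mol; its middle eight tenths run from -2.5 kcal/mol to -1.8 kcal/mol: this step lies inside that span. Add the class's median to a barrier at B3LYP/def2-SVP: in eight of ten or more of these steps the sum lay within 0.5 kcal/mol of the barrier at B3LYP-D3(BJ)/def2-SVP; on a next step of the class allow for as much. For this step too the sum came within the allowance: 46.3 kcal/mol, 0.0 kcal/mol from its barrier at B3LYP-D3(BJ)/def2-SVP; taken as it is, the barrier at B3LYP/def2-SVP misses that at B3LYP-D3(BJ)/def2-SVP by 2.3 kcal/mol; this step is itself among the 73 steps counted.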